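`COC(=O)[C:5]1=[C:6](c2cccc(Cl)c2)[N:10](C)[C:8](=[O:3])[C:9]1=[O:1]>>COC(=O)[C:5](/[C:6](c1cccc(Cl)c1)=[N:10]/C)=[C:9]=[O:1].[C-:8]#[O+:3]`

`COC(=O)[C:5]1=[C:6](C(F)(F)F)[N:10](C)[C:8](=[O:3])[C:9]1=O>>COC(=O)[C:5](/[C:6](C(F)(F)F)=[N:10]/C)=[C:9]=O.[C-:8]#[O+:3]`

One class holds both reactions shown: taken from left to right as drawn, either one is a loss of carbon monoxide from a pyrrole-2,3-dione to an imidoylketene.

Both reactions have the same ring skeleton on the left-hand side and the same carbon monoxide on the right-hand side. The left-hand side of each is one molecule built on a five-membered ring. That ring runs through C5, C6, N10, C8 and C9 and closes back to C5. A double bond joins C5 and C6, the methyl ester group stands on C5 and a methyl group on N10, and each of C8 and C9 carries a carbonyl oxygen, O3 being the one on C8. The right-hand side of each holds two molecules: carbon monoxide, made of C8 and O3, and an open-chain imidoylketene that contains all the other atoms.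

On the right-hand side N10-C8 and C8-C9 are gone, and the ring is open. No pair of atoms unbonded on the left-hand side is bonded on the right-hand side. N10-C6 rises to a double bond, C9-C5 rises to a double bond, and C5-C6 drops to a single bond. C8-O3 rises to the triple bond of carbon monoxide.

The one group that differs stands on C6: a 3-chlorophenyl group in the 3-chlorophenyl member, a trifluoromethyl group in the trifluoromethyl member. On the left-hand side C6 is a ring atom, and its bonds to N10 and C5 both change. On the right-hand side the group stands on the same atom, now the carbon of the N10-C6 double bond. Neither broken bond ends on C6: N10 is next to it, and C8 and C9 each lie two bonds from it.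

Structures are not part of the comparison: reactants and products are those of B3LYP-D3(BJ)/def2-SVP, and so are the harmonic frequencies; the four reaction energies are computed at B3LYP-D3(BJ)/def2-SVP for the gas phase; which member has the lower, that is the more negative, reaction energy is said only for differences above 1.0 kcal/mol; right-hand side less left-hand side, taken between the separate, relaxed molecules of the two sides: that is either member's reaction energy; in the zero-point-corrected energy each molecule's electronic energy is raised by the zero-point energy of its harmonic vibrations.

In electronic energy the reaction energy of the 3-chlorophenyl member is 39.6 kcal/mol and that of the trifluoromethyl member 35.2 kcal/mol; the difference comes to 4.4 kcal/mol, and the lower value belongs to the trifluoromethyl member.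

Taken in the zero-point-corrected energy, the reaction energy is 34.9 kcal/mol in the 3-chlorophenyl member's case and 30.6 kcal/mol in the trifluoromethyl member's: a difference of 4.3 kcal/mol, and the trifluoromethyl member lies lower.

The trifluoromethyl member's reaction energy less the 3-chlorophenyl member's equals the energy of an exchange on paper, in which the trifluoromethyl member's reaction runs forwards and the 3-chlorophenyl member's backwards.

The step from electronic energy to the zero-point-corrected energy changes the reaction energy of the 3-chlorophenyl member by -4.7 kcal/mol and that of the trifluoromethyl member by -4.6 kcal/mol; that takes the difference from -4.4 kcal/mol to -4.3 kcal/mol: a change of 0.1 kcal/mol.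

The count for this class covers 202 pairs built from 139 reactions: the median sizes are 4.8 kcal/mol for the shift of a reaction energy and 0.1 kcal/mol for the change of a difference; in eight pairs out of ten the change stays at 0.2 kcal/mol or less; 150 pairs can be ranked in electronic energy, and in the zero-point-corrected energy the ranking is unchanged in 149, reversed in none and lost, as too close, in 1; this pair was itself counted.

Given a further pair from this class, estimate the difference in the zero-point-corrected energy by the one in electronic energy; eight times out of ten the two lie within 0.2 kcal/mol; of the 150 ranked pairs the ranking survives in 149; for a single reaction energy the median shift is 4.8 kcal/mol, two times the difference's 0.1 kcal/mol or more; the 0.2 kcal/mol reflects how the differences scatter, not how accurate the harmonic treatment is.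

In this pair the difference changes by 0.1 kcal/mol, within the rule's 0.2 kcal/mol; and the trifluoromethyl member keeps the lower reaction energy from electronic energy to the zero-point-corrected energy.

How often such an estimate holds was counted on some computed cases of the class; for further cases it may hold less often.

The electronic reaction energies are better taken from ωB97M-V/def2-TZVP, which on the same geometries gives +28.6 kcal/mol for the 3-chlorophenyl member and +24.4 kcal/mol for the trifluoromethyl member.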